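`CC(C)/[CH:3]=[S+:5]/[O-:7].c1csc([CH:8]=[CH2:1])c1>>CC(C)[C@H:3]1[S:5][O:7][C@H:8](c2cccs2)[CH2:1]1`

`CC(C)/[CH:3]=[S+:5]/[O-:7].C1CC1[CH:8]=[CH2:1]>>CC(C)[C@H:3]1[S:5][O:7][C@H:8](C2CC2)[CH2:1]1`

The two reactions drawn here belong to one class: read from left to right, each is a 1,3-dipolar cycloaddition of a sulfine (a thiocarbonyl oxide) to an alkene.

Both the 2-thienyl member and the cyclopropyl member start from one and the same sulfine. Its carbon, C3, carries a hydrogen and an isopropyl group and is double-bonded to S5. S5 in turn carries O7, with a formal plus charge on S5 and a formal minus charge on O7. The partner in each case is an alkene with one substituent: C1 is the bare methylene end, and C8 is the alkene carbon that carries a hydrogen and the substituent. The same two bonds form in both reactions: C3-C1 joins the sulfine carbon to the methylene end, and O7-C8 joins the sulfine oxygen to the substituted alkene carbon. None of the drawn bonds breaks. C3-S5 drops to a single bond, and C1-C8 drops to a single bond. The one change is the group on C8: a 2-thienyl group, a five-membered sulfur ring bonded through the carbon beside its sulfur, in the 2-thienyl member, and a three-carbon ring in the cyclopropyl member. That group sits directly on an atom that gains a bond. Each product is a saturated five-membered ring running C3, S5, O7, C8, C1, with the isopropyl group on C3 and the varied group on C8.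

The two barriers have one kind of zero: the separated molecules; a gap is called only where it is larger than 1.0 kcal/mol; the level B3LYP-D3(BJ)/def2-SVP and the gas phase hold for every barrier here; each structure is optimised at B3LYP-D3(BJ)/def2-SVP, and the harmonic frequencies are computed on it at the same level; the free energies are for 298.15 K, each molecule taken as an ideal gas at 1 atm; the free energy, unlike the electronic energy, counts that two separate molecules give up free motion to reach one saddle point.

The 2-thienyl member comes to a barrier of 5.1 kcal/mol in electronic energy, the cyclopropyl member to one of 7.7 kcal/mol, a gap of 2.6 kcal/mol with the 2-thienyl member as the lower.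

The barriers in free energy are 19.2 kcal/mol for the 2-thienyl member and 21.8 kcal/mol for the cyclopropyl member: the 2-thienyl member has the lower one, by 2.6 kcal/mol.

Between electronic energy and free energy the two barriers move by +14.1 kcal/mol (the 2-thienyl member) and +14.1 kcal/mol (the cyclopropyl member): taken as the cyclopropyl member's barrier less the 2-thienyl member's, the gap is +2.6 kcal/mol before the change and after, no move to the tenth.

Over 436 counted pairs, made of 356 reactions of this class, by size, the median move is 14.8 kcal/mol for a barrier and 0.4 kcal/mol for a gap, and eight gaps of ten move by 0.8 kcal/mol or less; of the 297 pairs whose gap is called in electronic energy, the order is kept in free energy by 245, turned round by none and too close to call for 52; this pair is among those counted.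

Should a further pair of this class come up, the gap in electronic energy carries over to free energy as it is, within 0.8 kcal/mol in eight cases of ten; a single barrier is another matter: its median move, 14.8 kcal/mol, is at least twice the gap's, 0.4 kcal/mol; none of these numbers says how accurate the harmonic treatment is.

With 0.0 kcal/mol, the move of this pair's gap lies within the 0.8 kcal/mol that eight of ten keep; and the order stands: the lower barrier is the 2-thienyl member's in electronic energy and in free energy.

How often such an estimate holds was counted on some computed cases of the class; for further cases it may hold less often.

Each member's transition state is the exo one; the endo paths are not compared here. The def2-SVP basis is too small for the bonds of oxidised sulfur. With the geometries unchanged, a better level, ωB97M-V/def2-TZVP, gives electronic barriers of 17.3 kcal/mol for the 2-thienyl member and 18.8 kcal/mol for the cyclopropyl member.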